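What stands on the reacting atoms of `O=C[C@H]1[C@H](Cl)[C@@H:9]2[CH:3]=[CH:5][C@H:1]1[C:8](=O)[O:4]2>>O=[C:8]=[O:4].O=C[C@H]1[C@H](Cl)[CH:9]=[CH:3][CH:5]=[CH:1]1`? C1 is bonded to C8, the carbonyl carbon of the lactone, and to a ring carbon that bears the aldehyde group. C9 is bonded to O4, the ring oxygen of the lactone, and to a ring carbon that bears the chlorine. A double bond between C3 and C5 links C9 with C1.

Which bonds must change? C1-C8 and C9-O4 break. C5-C3 drops to a single bond, and C1-C5, C3-C9 and O4-C8 each rise to a double bond.

The step drawn here, read from left to right, is a retro-Diels-Alder loss of carbon dioxide from the bicyclic adduct of a 2-pyrone and an alkene.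

How hard should that be, judged from the structures alone? The forecaster reasoned that two sigma bonds would have to stretch considerably before the gain in conjugation and the stability of carbon dioxide could be felt. The forecaster judged that the aldehyde group and the chlorine would leave the barrier almost unchanged. And how far down should the step lead? The forecaster reasoned that forming carbon dioxide and a conjugated diene would make the step clearly downhill. The forecaster expected the trade of two sigma bonds for pi bonds to hold the energy release in check.

A barrier needs a kind of energy and a zero before it can be quoted. The setting, unless another is named: electronic energy, ωB97M-V/def2-TZVP//B3LYP-D3(BJ)/def2-SVP, the gas phase, with a barrier measured from the reactant at its lowest located minimum. The calculation finds a barrier of 38.7 kcal/mol at ωB97M-V/def2-TZVP//B3LYP-D3(BJ)/def2-SVP in the gas phase, in electronic energy, above the reactant at its lowest located minimum. The blind forecast of 33.0 kcal/mol for the barrier in electronic energy above the reactant at its lowest located minimum at ωB97M-V/def2-TZVP//B3LYP-D3(BJ)/def2-SVP in the gas phase came out 5.7 kcal/mol too low.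

But is bare electronic energy the right currency? The vibrations at their zero point come in next, with a barrier of 36.1 kcal/mol at ωB97M-V/def2-TZVP//B3LYP-D3(BJ)/def2-SVP in the gas phase, in electronic energy with zero-point energy, above the reactant at its lowest located minimum. What of the heat terms? Enthalpy brings a barrier of 36.5 kcal/mol at ωB97M-V/def2-TZVP//B3LYP-D3(BJ)/def2-SVP in the gas phase, in enthalpy, above the reactant at its lowest located minimum.

The free energy of activation is the difference in Gibbs free energy between the saddle point and the reactant, the quantity that a rate constant depends on. Harmonic vibrations come first here, giving a barrier of 35.6 kcal/mol at ωB97M-V/def2-TZVP//B3LYP-D3(BJ)/def2-SVP in the gas phase, in free energy (harmonic, 1 atm), above the reactant at its lowest located minimum. Does the standard state change that figure? Beside it stands a barrier of 35.6 kcal/mol at ωB97M-V/def2-TZVP//B3LYP-D3(BJ)/def2-SVP in the gas phase, in free energy (harmonic, 1 M), above the reactant at its lowest located minimum. And the low modes? Their treatment gives a barrier of 35.7 kcal/mol at ωB97M-V/def2-TZVP//B3LYP-D3(BJ)/def2-SVP in the gas phase, in free energy (low modes after Grimme, 1 atm), above the reactant at its lowest located minimum. The other standard state comes with a barrier of 35.7 kcal/mol at ωB97M-V/def2-TZVP//B3LYP-D3(BJ)/def2-SVP in the gas phase, in free energy (low modes after Grimme, 1 M), above the reactant at its lowest located minimum.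

From where is all this counted? The minimum at the reactant end of the path is a starting point of its own, and from it the count is a barrier of 38.7 kcal/mol at ωB97M-V/def2-TZVP//B3LYP-D3(BJ)/def2-SVP in the gas phase, in electronic energy, above the minimum at the reactant end of the path.

Where does the step lead? The path ends with a reaction energy of -6.2 kcal/mol at ωB97M-V/def2-TZVP//B3LYP-D3(BJ)/def2-SVP in the gas phase, in electronic energy, between the minima at the two ends of the path. The geometry method has a reaction energy of -9.3 kcal/mol at B3LYP-D3(BJ)/def2-SVP in the gas phase, in electronic energy, between the minima at the two ends of the path. Last comes a reaction energy of -4.3 kcal/mol at ωB97M-V/def2-TZVP//B3LYP-D3(BJ)/def2-SVP in the gas phase, in electronic energy, between the separate, relaxed molecules of the two sides. The blind forecast of -12.0 kcal/mol for the reaction energy in electronic energy between the separate, relaxed molecules of the two sides at ωB97M-V/def2-TZVP//B3LYP-D3(BJ)/def2-SVP in the gas phase came out 7.7 kcal/mol too low.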